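The bonds to break and make in `N[CH:6]1[NH:3][C:9](=O)[CH2:2]1>>N[CH:6]=[CH2:2].O=[C:9]=[NH:3]` are these: C2-C9 and C6-N3 have to break, and C6-C2 and N3-C9 each have to become double. The steps of its class are taken from two public data sets and computed anew: those in which the same pattern of bonds between the same elements forms, breaks and changes in order.

The starting material, `N[CH:6]1[CH2:2][C:9](=O)[NH:3]1`, is a beta-lactam: a ring of four atoms, C2, C6, N3 and C9, with the amide built into it. Going round the ring, C9 is the carbonyl carbon, double-bonded to its oxygen and tied to N3 on one side and C2 on the other. N3 is the amide nitrogen and bears one hydrogen. C2 is a methylene carbon with two hydrogens, and it links C9 to C6. C6 bears one hydrogen and an amino group, so this carbon holds two nitrogens, N3 in the ring and the amino nitrogen outside it. The bond from C6 to the amino nitrogen is drawn single on both sides of the arrow, and the carbonyl oxygen stays on C9.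

C6-C2 and N3-C9 are both single ring bonds in the starting material. The two bonds that break, C2-C9 and C6-N3, lie opposite each other in the ring, so the ring falls apart into two separate molecules, and no hydrogen changes its atom. One molecule is vinylamine, `[CH2:2]=[CH:6]N`, with a new double bond between C6 and C2 and the amino group on C6. The other is isocyanic acid, `[NH:3]=[C:9]=O`, in which C9 now bears two double bonds, one to N3 and one to oxygen, and N3 bears its one hydrogen.

The geometries come from B3LYP-D3(BJ)/def2-SVP; the barriers, electronic energies in the gas phase, count from the minimum at the reactant end of the path. At M06-2X/def2-TZVP this step's barrier is 32.1 kcal/mol, at ωB97M-V/def2-TZVP 33.1 kcal/mol: a move by +1.0 kcal/mol. The class's own record, 85 steps computed alike: a median move of +0.6 kcal/mol, eight of ten from -0.3 kcal/mol to +1.7 kcal/mol: this step lies inside that span. The barrier at M06-2X/def2-TZVP with the class's median added came within 1.1 kcal/mol of the barrier at ωB97M-V/def2-TZVP in eight of ten or more of these steps: allow for as much on a next step of the class. This step's own sum, 32.7 kcal/mol, misses its barrier at ωB97M-V/def2-TZVP by 0.4 kcal/mol: within the allowance; without the median added the miss is 1.0 kcal/mol; this step is itself among the 85 steps counted.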